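At the reactant end of the path everything is still one molecule, so start with the drawing: `C/C(C1OCCO1)=[C:2]1/[CH2:9][C:1](=O)[O:3]1>>CC(C1OCCO1)=[C:2]=[O:3].O=[C:1]=[CH2:9]`. As drawn, from left to right, this step is a [2+2] cycloreversion of a 4-alkylidene beta-lactone to two ketenes.

The core is a four-membered ring made of C1, C9, C2 and O3. C1 is the carbonyl carbon of the lactone and carries an oxygen outside the ring. C9 is a methylene group between C1 and C2. O3 is the ring oxygen, joined to both C1 and C2. C2 carries a carbon-carbon double bond that points out of the ring, and the other carbon of that double bond holds a methyl group and a five-membered ring with two oxygens in it.

Now count the ring bonds. There are four, and the drawing takes two of them away: C9-C2 breaks and C1-O3 breaks. The remaining two stay and each ends up double. C9-C1 rises to a double bond, which gives the ketene `[CH2:9]=[C:1]=O`, and O3-C2 rises to a double bond, which gives the substituted ketene `CC(=[C:2]=[O:3])C1OCCO1`. C1 and C2 have something in common here: each already holds one double bond, and each ends with two.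

The practical matter is what it costs to split this ring, and how the two bonds part. What follows is electronic energy at B3LYP-D3(BJ)/def2-SVP in the gas phase, with each barrier counted from the minimum at the reactant end of the path, wherever nothing else is named. Here, by bond order is meant the Wiberg bond order in the IAO basis.

The atoms to watch are O3 and C1 on one side of the ring, C9 and C2 on the other. 25% of the way along the stretch of the path in which the bonds change, the electronic energy at B3LYP-D3(BJ)/def2-SVP in the gas phase lies 36.9 kcal/mol above the minimum at the reactant end of the path; C9-C2 measures 1.53 Å (bond order 0.93), C1-O3 measures 1.84 Å (0.55).

Where does the transition state lie on this stretch? The transition state is reached at 50% of the stretch of the path in which the bonds change. The calculation puts the cost of reaching it at a 47.2 kcal/mol barrier at B3LYP-D3(BJ)/def2-SVP in the gas phase, in electronic energy, above the minimum at the reactant end of the path. Beside that stands a 48.6 kcal/mol barrier at ωB97M-V/def2-TZVP//B3LYP-D3(BJ)/def2-SVP in the gas phase, in electronic energy, above the minimum at the reactant end of the path.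

Is that transition state early or late? Early or late is judged here by the bond orders: on average the two breaking bonds have come 54% of their way at the transition state (early under 40%, late over 60%), which makes it central; the place on the way, in per cent of the stretch, is a second measure.

Do C1-O3 and C9-C2 change together, or one after the other? Along the path C9-C2 lags behind C1-O3. In figures, C1-O3 is half changed at 28% of the stretch of the path in which the bonds change, while C9-C2 is half changed at 68% of that stretch. The path runs in one stage.

The atoms to watch now are C9 and C2. 75% of the way along the stretch of the path in which the bonds change, the electronic energy at B3LYP-D3(BJ)/def2-SVP in the gas phase lies 43.3 kcal/mol above the minimum at the reactant end of the path; C9-C2 measures 1.96 Å (bond order 0.39), C1-O3 measures 2.80 Å (0.06). The point at 75% of that stretch is not the path's end: its energy stands 19.0 kcal/mol above the minimum at the product end of the path. For the whole step the calculation gives a 24.3 kcal/mol reaction energy at B3LYP-D3(BJ)/def2-SVP in the gas phase, in electronic energy, between the minima at the two ends of the path.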